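Chloro member: `N#C[C:2]1=[CH:7][C@@H:11]2[CH:8]=[CH:4][C@@:6]1(Cl)[CH2:3][CH2:1]2>>N#C[c:2]1[c:6](Cl)[cH:4][cH:8][cH:11][cH:7]1.[CH2:1]=[CH2:3]`

Phenyl member: `N#C[C:2]1=[CH:7][C@H:11]2[CH:8]=[CH:4][C@:6]1(c1ccccc1)[CH2:3][CH2:1]2>>N#C[c:2]1[c:6](-c2ccccc2)[cH:4][cH:8][cH:11][cH:7]1.[CH2:1]=[CH2:3]`

As drawn, from left to right, either reaction is a retro-Diels-Alder loss of an alkene from a bicyclooctadiene to an arene.

Single change: the group on C6 is a chlorine atom in the chloro member and a phenyl group, attached through one ring carbon, in the phenyl member. Everything else in the two reactants is drawn alike, except that the cages have opposite handedness, which does not affect the barriers. Each reactant is a cage with two bridgeheads, C6 and C11, linked by three bridges: C2 and C7 joined by a double bond, C4 and C8 joined by a double bond, and the saturated pair C3 and C1. C2 carries the cyano group, right next to C6. C11 carries a hydrogen.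

The bond changes are the same for both members. Two bonds break, C6-C3 and C11-C1, and no bond forms between atoms that were apart. C1-C3 rises to a double bond, and that pair leaves as ethene. The changed group therefore stands directly on a reacting atom: C6 is one end of a breaking bond. The atoms C2, C6, C4, C8, C11 and C7 stay bonded in one ring, which ends as a benzene ring with the cyano group and the changed group on neighbouring carbons. The chloro member gives a chlorobenzonitrile and ethene. The phenyl member gives a biphenyl with one cyano group, next to the link between its rings, and ethene.

Both members' barriers are counted from the reactant at its lowest located minimum; two barriers that lie 1.0 kcal/mol or less apart count as too close to call; every barrier below is an electronic energy in the gas phase; no structure is optimised anew for either level: the geometries are those of B3LYP-D3(BJ)/def2-SVP.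

For the chloro member the barrier at B3LYP-D3(BJ)/def2-SVP is 29.3 kcal/mol, for the phenyl member it is 27.7 kcal/mol; the gap is 1.6 kcal/mol, and the lower barrier is the phenyl member's.

The chloro member's barrier stands at 27.0 kcal/mol and the phenyl member's at 25.2 kcal/mol at B3LYP-D3(BJ)/def2-TZVP: the two lie 1.8 kcal/mol apart, and the phenyl member has the lower barrier.

The chloro member's barrier moves by -2.3 kcal/mol from B3LYP-D3(BJ)/def2-SVP to B3LYP-D3(BJ)/def2-TZVP, the phenyl member's by -2.5 kcal/mol; with its sign, as the phenyl member's barrier less the chloro member's, the gap reads -1.6 kcal/mol and then -1.8 kcal/mol: a move of 0.2 kcal/mol.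

For the 101 pairs counted in this class, which 106 reactions make up, a single barrier moves by a median of 2.6 kcal/mol, the gap of a pair by a median of 0.2 kcal/mol, signs left aside; eight of ten gaps stay within 0.4 kcal/mol; among the 43 pairs with a called gap at B3LYP-D3(BJ)/def2-SVP the order is the same at B3LYP-D3(BJ)/def2-TZVP for 43, the other way round for none and too close to call for none; the count takes in this pair too.

Where a further pair of the class comes in, the gap at B3LYP-D3(BJ)/def2-TZVP is estimated as the gap at B3LYP-D3(BJ)/def2-SVP, plus or minus 0.4 kcal/mol in eight cases of ten; the barriers themselves move at least twice as far: 2.6 kcal/mol in the median against 0.2 kcal/mol; these numbers leave aside how near either level comes to the truth.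

Here the gap moves by 0.2 kcal/mol, which is within the allowance of 0.4 kcal/mol; the phenyl member has the lower barrier at B3LYP-D3(BJ)/def2-SVP and at B3LYP-D3(BJ)/def2-TZVP alike: the order holds.

How often such an estimate holds was counted on some computed cases of the class; for further cases it may hold less often.

Outside that comparison, on the same geometries, the more reliable ωB97M-V/def2-TZVP gives barriers of 36.2 kcal/mol for the chloro member and 34.6 kcal/mol for the phenyl member.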